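`O=[N+]([O-])c1ccc([C@@H:6]2[CH:9]=[CH:7][O:5]2)cc1`

Begin with the groups on the reacting atoms and read them off the drawing: a para-nitrophenyl group sits on C6, right next to the ring oxygen O5, in this reaction: `O=[N+]([O-])c1ccc([C@@H:6]2[CH:9]=[CH:7][O:5]2)cc1>>O=[N+]([O-])c1ccc(/[CH:6]=[CH:9]/[CH:7]=[O:5])cc1`. The step drawn here, read from left to right, is a four-electron ring opening of a 2H-oxete. What does the reactant look like, atom by atom? O5, C6, C9 and C7 make up a ring of four atoms, one oxygen and three carbons. C6 is the saturated ring carbon: it holds O5, C9, the aryl group and one hydrogen, and it is the one stereocentre of the molecule. C9 and C7 are joined by the double bond of the ring, and each of them carries one hydrogen and no other group. C7 also holds O5, so the oxygen bridges the two ends of the carbon chain C6, C9, C7. Where is the nitro group? On the benzene ring, para to the carbon that holds C6. Now, which bonds change? One bond breaks, and that is O5-C6. O5-C7 rises to a double bond, C9-C6 rises to a double bond, and C7-C9 drops to a single bond. And what do you have on the right-hand side? An open chain: C7 is now an aldehyde carbon with O5 as its carbonyl oxygen, and the new double bond between C9 and C6 is drawn trans. The aryl group stays on C6, which also keeps its hydrogen.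
Counted from the reactant at its lowest located minimum: electronic energies, gas phase, geometries from B3LYP-D3(BJ)/def2-SVP throughout. This step's barrier reads 18.7 kcal/mol at B3LYP/def2-SVP and 18.6 kcal/mol at B3LYP-D3(BJ)/def2-SVP, a move by -0.1 kcal/mol. Eight of ten of the 206 steps of its class computed alike show a move between -0.9 kcal/mol and 0.0 kcal/mol, with a median of -0.5 kcal/mol: this step lies inside that span. A small median move, -0.5 kcal/mol: on a next step of this class computed alike allow for 0.5 kcal/mol around the barrier at B3LYP/def2-SVP with the median added: so near the sum came to the barrier at B3LYP-D3(BJ)/def2-SVP in eight of ten or more of these steps. Held against this step: the sum, 18.2 kcal/mol, lies 0.4 kcal/mol from the barrier at B3LYP-D3(BJ)/def2-SVP, 18.6 kcal/mol: inside the allowance.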